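Which bonds have to be made and broken in `CC(C)C[C@H:8]1[CH:4]=[CH:3][CH2:1]1>>CC(C)C/[CH:8]=[CH:4]/[CH:3]=[CH2:1]`, and what does the step cost?

The step drawn here, read from left to right, is an electrocyclic ring opening of a cyclobutene.

Take the bonds by their labels. One bond breaks, C8-C1, and it is a bond of the ring. No bond forms between atoms that were apart. The other three bonds that change are C8-C4, C3-C1 and C4-C3, and each of these joins atoms that are already neighbours in the reactant. Nothing enters and nothing leaves: one molecule goes in, and one isomer of it comes out.

Now read the reactant atom by atom. It holds a four-membered ring of carbons, running C8, C4, C3, C1 and back to C8. C3 and C4 share the one double bond of the ring, and each carries one hydrogen. C1 is a methylene group, with two hydrogens, bonded to C3 and to C8. C8 is the one ring atom with a substituent: it carries one hydrogen and an isobutyl group, attached through the methylene carbon of that group, and the branching carbon beyond it bears two methyl groups. The drawing gives C8 a defined configuration, so one enantiomer is drawn. No bond of the isobutyl group changes between the two drawings.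

In the product the ring is gone, and the four reacting carbons form an open chain. C8-C1 breaks, C8-C4 rises to a double bond, C3-C1 rises to a double bond, and C4-C3 drops to a single bond, which gives a conjugated diene. C1 now ends the chain as a terminal methylene group. C8 is no longer a stereocentre, and the double bond C8-C4 is drawn trans, with the isobutyl group and C3 on opposite sides.

Counted from the reactant at its lowest located minimum; in this class one molecule passes through the saddle point; all at B3LYP-D3(BJ)/def2-SVP, geometries and harmonic frequencies too, as an ideal gas at 298.15 K and 1 atm.

From electronic to Gibbs free energy a barrier adds three changes: zero-point energy, thermal enthalpy, and entropy times minus the temperature.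

32.6 kcal/mol in electronic energy, 30.1 kcal/mol in free energy: a correction of -2.5 kcal/mol.

One molecule keeps its translation and nearly all its rotation: the entropy term alone comes to -0.7 kcal/mol.

208 reactions counted for the class: a median correction of -1.8 kcal/mol, four in five between -2.5 kcal/mol and -1.3 kcal/mol; here it lies at the lower end of that range.

What to try on a further reaction of the class: take off 1.8 kcal/mol, allow a margin of 0.7 kcal/mol; at least four cases in five stayed inside that.

Here: 30.8 kcal/mol with the median correction, 30.1 kcal/mol by the calculation: 0.7 kcal/mol apart, inside the margin.

How often such an estimate holds was counted on some computed cases of the class; for further cases it may hold less often.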